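`COC(OC)[C@@:1]1(C)[CH2:8][O:7][C:3]1=O`

Look at the carbon labelled C1 in `COC(OC)[C@@:1]1(C)[CH2:8][O:7][C:3]1=O`. It carries a methyl group and a dimethoxymethyl group, and it is bonded to two ring atoms: the carbonyl carbon C3 and the methylene carbon C8. C8 is bonded to the ring oxygen O7, and O7 is bonded to C3. You find the same arrangement in `C[C@@]1(C(F)(F)F)COC1=O`, `C[C@]1(C(F)F)COC1=O` and `CN(C)C(=O)[C@]1(C)COC1=O`, where the dimethoxymethyl group gives way to a trifluoromethyl, a difluoromethyl and a dimethylcarbamoyl group. Each reactant is drawn with a four-membered ring.

What has to happen to that ring? The change is drawn in `COC(OC)[C@@:1]1(C)[CH2:8][O:7][C:3]1=O>>COC(OC)[C:1](C)=[CH2:8].O=[C:3]=[O:7]`. C1-C3 breaks and C8-O7 breaks. C1-C8 rises to a double bond, and O7-C3 rises to a double bond. In the dimethoxymethyl member the products are the alkene `C=C(C)C(OC)OC` and carbon dioxide, `O=C=O`. The other three members give the same small molecule, along with the alkenes `C=C(C)C(F)(F)F`, `C=C(C)C(F)F` and `C=C(C)C(=O)N(C)C`.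

Where does the varied group sit relative to all this? It is attached directly to C1, the atom that gives up C1-C3, and it stands on neither C8 nor C3. Now group the members as drawn, and look at the atom bound to C1. In the trifluoromethyl and difluoromethyl members it is a carbon bearing fluorine, three atoms in one and two in the other. In the dimethoxymethyl member it is a carbon bearing two oxygens and one hydrogen. In the dimethylcarbamoyl member it is a carbonyl carbon that also bears nitrogen.

How high is the climb for each of them? You need one convention for every energy from here on: barriers are counted from the reactant at its lowest located minimum; unless something else is named they are given in electronic energy, in the gas phase, at ωB97M-V/def2-TZVP//B3LYP-D3(BJ)/def2-SVP. Start with two members that differ in the atoms on that carbon: the barrier in electronic energy above the reactant at its lowest located minimum at ωB97M-V/def2-TZVP//B3LYP-D3(BJ)/def2-SVP in the gas phase for the dimethoxymethyl member, 43.0 kcal/mol, is lower than that for the trifluoromethyl member, 44.1 kcal/mol. Now take the remaining pair: the barrier in electronic energy above the reactant at its lowest located minimum at ωB97M-V/def2-TZVP//B3LYP-D3(BJ)/def2-SVP in the gas phase for the difluoromethyl member, 43.7 kcal/mol, and that for the dimethylcarbamoyl member, 44.4 kcal/mol, are about the same. For the whole series, the calculation finds a range of 1.4 kcal/mol between the lowest and the highest value of the barrier in electronic energy above the reactant at its lowest located minimum at ωB97M-V/def2-TZVP//B3LYP-D3(BJ)/def2-SVP in the gas phase in the series.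

What else changes from member to member alongside the barrier? Take one quantity at a time, beginning with the two sides of the reaction. The computed values place the members in rising order of the reaction energy in electronic energy between the separate, relaxed molecules of the two sides at ωB97M-V/def2-TZVP//B3LYP-D3(BJ)/def2-SVP in the gas phase: the trifluoromethyl member, -12.4 kcal/mol, and the difluoromethyl member, -11.6 kcal/mol, about the same; the dimethylcarbamoyl member, -9.8 kcal/mol, and the dimethoxymethyl member, -9.4 kcal/mol, about the same.

Next, go to the transition state and ask about the bond that ends on C1. Here you can compare the optimised structures in rising order of the length of C1-C3 at the transition state: the dimethoxymethyl member, 1.82 Å, and the difluoromethyl member, 1.84 Å, about the same; the dimethylcarbamoyl member, 1.89 Å, and the trifluoromethyl member, 1.89 Å, about the same. What about the other breaking bond, the one between the methylene carbon and the ring oxygen? You meet a C8-O7 distance of 2.09 Å at the transition state of the dimethoxymethyl member and a C8-O7 distance of 2.02 Å at the transition state of the trifluoromethyl member. The remaining two structures have a C8-O7 distance of 2.07 Å at the transition state of the difluoromethyl member and a C8-O7 distance of 2.04 Å at the transition state of the dimethylcarbamoyl member.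

Lengths give you one view of these structures, and bond orders give you another. Here, by bond order is meant the Wiberg bond order in the IAO basis, at B3LYP-D3(BJ)/def2-SVP. Which of the two breaking bonds has come further? Begin with the dimethoxymethyl member, where C1-C3 has covered 45% of the way to its product bond order at the transition state of the dimethoxymethyl member, and C8-O7 has covered 72% of the way to its product bond order. Turn to the dimethylcarbamoyl member, and you see that C1-C3 has covered 50% of the way to its product bond order at the transition state of the dimethylcarbamoyl member, and C8-O7 has covered 70% of the way to its product bond order. For the two members with fluorine, C8-O7 is further along than C1-C3 at the transition state of the trifluoromethyl member, and at the transition state of the difluoromethyl member, C8-O7 is further along than C1-C3.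

One last question: where along the path does each saddle point stand? In the calculation, the transition state of the dimethoxymethyl member is central, and the transition state of the trifluoromethyl member is central. For the remaining pair, the transition state of the difluoromethyl member is central, and the transition state of the dimethylcarbamoyl member is late.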